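`C[C:3](=[S:5])[O:8][c:1]1ccc(-c2ccc(Br)cc2)cc1`

The bond to be made is C1-S5 and the bond to be broken is C1-O8, in the reaction `C[C:3](=[S:5])[O:8][c:1]1ccc(-c2ccc(Br)cc2)cc1>>C[C:3]([S:5][c:1]1ccc(-c2ccc(Br)cc2)cc1)=[O:8]`. As drawn, from left to right, this step is a 1,3 shift of an aryl group from oxygen to sulfur in O-aryl thiono compounds. The reactant is a neutral molecule with two benzene rings linked by one carbon-carbon bond. C1 is a carbon of the oxygen-bearing ring, and it bears no hydrogen: its substituent is O8. O8 has two neighbours, C1 and C3, and carries no formal charge. C3 has three neighbours: a methyl group, O8 by a single bond and S5 by a double bond. S5 is bonded to C3 alone, as a terminal atom of the reactant. The atoms C1, O8, C3 and S5 form an open chain in this drawing, with S5 at one end and the ring at the other. The other ring stands para to C1, and it carries a bromine atom para to the link between the rings. In the product the new bond joins C1 to S5, and C1 bears S5 where O8 stood. S5 now bridges C1 and C3. The C3-S5 bond drops to a single bond. The O8-C3 bond rises to a double bond, and O8 is now a terminal atom on C3. Counted from the reactant at its lowest located minimum: electronic energies, gas phase, geometries from B3LYP-D3(BJ)/def2-SVP throughout. At B3LYP-D3(BJ)/def2-SVP this step's barrier is 41.5 kcal/mol, at B3LYP-D3(BJ)/def2-TZVP 39.6 kcal/mol: a move by -1.9 kcal/mol. In its class the 253 steps computed alike have a median move of -2.3 kcal/mol; between -2.5 kcal/mol and -1.9 kcal/mol fall eight of ten moves: this step lies at the upper edge of that span. For a next step of this class computed alike, add the class's median to its barrier at B3LYP-D3(BJ)/def2-SVP and allow 0.4 kcal/mol either way for the barrier at B3LYP-D3(BJ)/def2-TZVP: no fewer than eight of ten counted steps lay within the allowance. The bare distance between this step's two barriers is 1.9 kcal/mol; once the median is added the distance is 0.4 kcal/mol (the sum: 39.2 kcal/mol): within the allowance. This step is itself among the 253 steps counted.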